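`C[C@H:1]1[C:8](=[O:9])[CH2:4][CH:7]=[C:2]1Br`

Which bonds have to be made and broken among the labelled atoms C1, C2, C4, C7, C8 and O9 in `C[C@H:1]1[C:8](=[O:9])[CH2:4][CH:7]=[C:2]1Br>>C/[CH:1]=[C:2](\Br)[CH:7]=[CH2:4].[C-:8]#[O+:9]`?

The step drawn here, read from left to right, is a cheletropic loss of carbon monoxide from a cyclic ketone to a diene.

What does the reactant look like, atom by atom? It is `C[C@H:1]1[C:8](=[O:9])[CH2:4][CH:7]=[C:2]1Br`, a five-membered ring that runs C1, C8, C4, C7, C2 and closes back on C1. C8 is the ketone carbon and carries O9 through a double bond. C4 is a methylene group between C8 and C7. C7 and C2 share the double bond of the ring, and C2 is joined to C1 by a single bond.

Which bonds break? C1-C8 breaks, and C4-C8 breaks. These two bonds are the ones that hold C8 in the ring. Once both are gone, C8 and O9 stand apart as a molecule of their own, and the remaining atoms form an open chain.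

Does any new bond join atoms that were apart in the reactant? None does. Every other change happens between atoms that are already bonded, and no hydrogen moves from one atom to another.

What happens along the chain that stays? C1-C2 rises to a double bond. C7-C4 rises to a double bond. C2-C7 drops to a single bond. The one double bond of the ring thus gives way to two double bonds that flank a central single bond. C8-O9 is drawn double in the ketone and triple in the small product.

What does the step bear at the reacting atoms? C1 carries a methyl group and one hydrogen, and it is a stereocentre in the reactant. C2, next to C1, carries the bromine and no hydrogen. C7 carries one hydrogen, and C4 carries two. C8 carries nothing beyond O9 and its two ring neighbours.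

What comes out at the other end? One molecule gives two. The diene `[CH2:4]=[CH:7]/[C:2](Br)=[CH:1]/C` has the methyl group on its C1 end, a bare methylene group at its C4 end and the bromine on the inner atom C2. Beside it stands `[C-]#[O+]`. The reactant holds six carbons, the diene five and carbon monoxide one.

At B3LYP-D3(BJ)/def2-SVP in the gas phase: electronic energies, counted from the minimum at the reactant end of the path; a bond's progress is the share made of its change in Wiberg bond order between the path's two ends. 51.8 kcal/mol up to the saddle point, +27.0 kcal/mol from end to end of the path. The saddle point in numbers: C1-C8 2.12 Å (bond order 0.40) and C4-C8 2.12 Å (bond order 0.41). 58%: so far, on the mean, the two breaking bonds have come at the saddle point; over 333 steps of the class, computed alike, the median is 58%, and the middle eight tenths run from 56% to 60%: this step lies inside that span. Up to a reaction energy of +28.4 kcal/mol, their median, these steps make up the less uphill half, with saddle points at a median of 57%; the other half at 58%: within a point of each other: in this class the two halves do not part; this step is of the less uphill half. Three classes, computed alike and ordered by their median reaction energies, each with that median and, behind it, the median of how far the bonds have come at its saddle points: 166 steps of the kind an intramolecular Diels-Alder reaction: -36.3 kcal/mol, 35%; 37 steps of the kind a transfer of two hydrogens from formic acid to an imine, drawn as one step: -17.3 kcal/mol, 50%; this step's own class, 333 steps: +28.4 kcal/mol, 58%. A next step of this step's class has 2 points to allow for around the class's median: eight of ten or more of its steps keep within that.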